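Start from the drawn structures. The diazo compound `C[C:4](C)=[N+:7]=[N-:2]` has two methyl groups on C4, then N7 and the terminal N2. The enone `CC(=O)[C:8](C)=[CH2:9]` carries a methyl and an acetyl group on C8, while C9 is a plain methylene end. In the product `CC(=O)[C@:8]1(C)[C:4](C)(C)[N:7]=[N:2][CH2:9]1` the bonds C4-C8 and N2-C9 are new bonds, and C8-C9 and C4-N7 each drop to a single bond. The reacting atoms form a ring of five at the transition state, with the enone s-trans.

Now what one would expect from structures alone. The forecaster reasoned that the diazo partner should be reactive and that the ketone should make the alkene a willing acceptor. It reasoned that joining two carbons that both lose their last open position would add cost, so the barrier should end up above that of the unsubstituted parent case. For the reaction energy the forecaster argued that trading two pi bonds for two sigma bonds should release a lot of energy, and that loss of enone conjugation should take a bit back.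

One reminder before any energy, on the treatment of low modes after Grimme. Each vibration's entropy is placed between the harmonic-oscillator and free-rotor values, closer to the rotor the softer the vibration, while zero-point energy and enthalpy stay harmonic.

Convention for these notes: barriers are counted from the separated molecules; unless something else is named they are given in electronic energy, in the gas phase, at ωB97M-V/def2-TZVP//B3LYP-D3(BJ)/def2-SVP. For this saddle point the calculation gives a barrier in electronic energy above the separated molecules at ωB97M-V/def2-TZVP//B3LYP-D3(BJ)/def2-SVP in the gas phase that comes to 10.3 kcal/mol. On the height of the climb, the blind forecast of 15.0 kcal/mol for the barrier in electronic energy above the separated molecules at ωB97M-V/def2-TZVP//B3LYP-D3(BJ)/def2-SVP in the gas phase came out 4.7 kcal/mol too high. The product side comes with a reaction energy of -38.4 kcal/mol in electronic energy between the separate, relaxed molecules of the two sides at ωB97M-V/def2-TZVP//B3LYP-D3(BJ)/def2-SVP in the gas phase. The blind forecast of -38.0 kcal/mol for the reaction energy in electronic energy between the separate, relaxed molecules of the two sides at ωB97M-V/def2-TZVP//B3LYP-D3(BJ)/def2-SVP in the gas phase came out 0.4 kcal/mol too high, which counts as a hit.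

Next, walk through the kinds of energy. With vibrational zero points included I get a barrier in electronic energy with zero-point energy above the separated molecules at ωB97M-V/def2-TZVP//B3LYP-D3(BJ)/def2-SVP in the gas phase that comes to 12.3 kcal/mol. The enthalpy version is a barrier in enthalpy above the separated molecules at ωB97M-V/def2-TZVP//B3LYP-D3(BJ)/def2-SVP in the gas phase that comes to 11.2 kcal/mol. The harmonic free-energy version is a barrier in free energy (harmonic, 1 atm) above the separated molecules at ωB97M-V/def2-TZVP//B3LYP-D3(BJ)/def2-SVP in the gas phase that comes to 26.0 kcal/mol. With the softened low modes the same saddle point yields a barrier in free energy (low modes after Grimme, 1 atm) above the separated molecules at ωB97M-V/def2-TZVP//B3LYP-D3(BJ)/def2-SVP in the gas phase that comes to 26.3 kcal/mol. Switching the standard state as well leaves a barrier in free energy (low modes after Grimme, 1 M) above the separated molecules at ωB97M-V/def2-TZVP//B3LYP-D3(BJ)/def2-SVP in the gas phase that comes to 24.4 kcal/mol.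

Last point, the zero of the count. Taking the complex as the start, the same saddle point has a barrier in electronic energy above the complex of the two partners at ωB97M-V/def2-TZVP//B3LYP-D3(BJ)/def2-SVP in the gas phase that comes to 17.1 kcal/mol. Its free-energy counterpart is a barrier in free energy (low modes after Grimme, 1 M) above the complex of the two partners at ωB97M-V/def2-TZVP//B3LYP-D3(BJ)/def2-SVP in the gas phase that comes to 19.7 kcal/mol.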